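Which bonds are broken and made in `N#C[C:6]1(C#N)[CH:8]=[CH:3][CH:7]=[CH:4][CH2:1][S:9]1(=O)=O>>N#C[C:6](C#N)=[CH:8]/[CH:3]=[CH:7]\[CH:4]=[CH2:1].O=[S:9]=O`, and between which labelled atoms?

The step drawn here, read from left to right, is a cheletropic loss of sulfur dioxide from a 2,7-dihydrothiepine 1,1-dioxide to a hexa-1,3,5-triene whose middle double bond is cis along the chain.

The bonds to break are C6-S9 and C1-S9, the two ring bonds of the sulfur atom S9, and no new pair of atoms is joined on the product side. Three bonds of the carbon skeleton are new as double bonds: C6-C8 rises to a double bond, C3-C7 rises to a double bond and C4-C1 rises to a double bond. C8-C3 and C7-C4, the two double bonds of the ring, each drop to a single bond. The left side is one molecule, a seven-membered ring of one sulfur atom and six carbon atoms. Its sulfur atom S9 bears two oxygen atoms, both doubly bonded; C6 bears two cyano groups and C1 two hydrogen atoms. The right side is two molecules. One is the open chain `[CH2:1]=[CH:4]/[CH:7]=[CH:3]\[CH:8]=[C:6](C#N)C#N`, six carbon atoms long, with C6 and its two cyano groups at one end and the methylene carbon C1 at the other. The other is sulfur dioxide, `O=[S:9]=O`, which is S9 with its two oxygen atoms and no carbon.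

Both reaction energies are taken between the separate, relaxed molecules of the two sides, the reactant side's energy being taken off the product side's; in this class one molecule becomes two; the geometries, the harmonic frequencies and the energies all come from one level, B3LYP-D3(BJ)/def2-SVP in the gas phase; 298.15 K, every species an ideal gas at 1 atm. This step's reaction energy: -9.3 kcal/mol in electronic energy, -26.3 kcal/mol in free energy; the correction is -17.0 kcal/mol. The entropy term alone comes to -15.2 kcal/mol: two molecules move and turn freely where one did, and what was vibration is now free motion; the rest of the correction, -1.8 kcal/mol, is zero-point energy and thermal enthalpy. Across all classes, over 8,144 computed steps in which one molecule becomes two (none larger than 24 non-hydrogen atoms), -15.1 kcal/mol is the median correction, and from -17.1 kcal/mol to -13.3 kcal/mol lie four in five; where no class is known, take 15.1 kcal/mol off the electronic reaction energy and keep a margin of 2.0 kcal/mol. The margin is too narrow for some kinds of splitting, though, which take off about 18 kcal/mol. For the 137 steps counted in this class alone the correction has a median of -18.0 kcal/mol and spans -18.7 kcal/mol to -17.6 kcal/mol in four cases of five; this step lies over that range. To estimate the reaction energy in free energy of a further step of this class, take 18.0 kcal/mol off its electronic reaction energy and allow 0.7 kcal/mol (how far that range reaches from its median); both margins are on the correction between the two kinds of energy, neither on the level's own error. The coarser rule, worked on this step, gives -24.4 kcal/mol where the calculation has -26.3 kcal/mol: 1.9 kcal/mol apart, inside the coarser rule's margin of 2.0 kcal/mol. With the class's median instead, -9.3 kcal/mol less 18.0 kcal/mol makes -27.3 kcal/mol, 1.0 kcal/mol away from the computed -26.3 kcal/mol, outside the class's margin of 0.7 kcal/mol; of the two the class's rule lands nearer. This step's electronic reaction energy is better taken from ωB97M-V/def2-TZVP, which on the same geometries gives -1.9 kcal/mol.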